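Six reacting atoms make up the ring in which the bonds change at the saddle point, four from the diene and two from the thiocarbonyl compound of this reaction: `F[C:7]([CH:6]=[CH2:1])=[CH2:2].C[C:5](c1ncco1)=[S:3]>>C[C@@:5]1(c2ncco2)[CH2:1][CH:6]=[C:7](F)[CH2:2][S:3]1`. As drawn, from left to right, this step is a hetero-Diels-Alder reaction of a diene with a thiocarbonyl compound. The diene `[CH2:1]=[CH:6][C:7](=[CH2:2])F` runs C1, C6, C7, C2: C1 and C2 are its methylene ends, C6 carries one hydrogen, and C7 carries a fluorine atom. The partner `C[C:5](=[S:3])c1ncco1` has its carbon-sulfur double bond between C5 and S3; C5 carries a methyl group and an oxazole ring, joined through the ring carbon that lies between nitrogen and oxygen. C1-C5 forms and links one methylene end to the thiocarbonyl carbon. C2-S3 forms and links the other methylene end to sulfur. C5-S3 drops to a single bond. C1-C6 and C7-C2 each drop to a single bond, and C6-C7 rises to a double bond. The product has a new six-membered ring of five carbons and one sulfur; C5 now bears the methyl group, the oxazole ring, C1 and S3, and is a stereocentre. The two barriers told here count from the separated molecules; in this class two molecules meet at the saddle point; all at B3LYP-D3(BJ)/def2-SVP in the gas phase, the geometries and harmonic frequencies too. Zero-point energy is what a molecule's vibrations keep at absolute zero; a barrier takes in its change from starting point to saddle point. The electronic barrier of this step, 7.0 kcal/mol, becomes 8.2 kcal/mol with zero-point energy: the correction amounts to +1.2 kcal/mol. A median correction of +1.4 kcal/mol comes from 148 counted steps of the class; the range +0.9 kcal/mol to +1.8 kcal/mol covers four of five; the step told here lies inside that range. With 1.4 kcal/mol added, the electronic barrier met the barrier with zero-point energy within 0.5 kcal/mol in at least four of five counted steps; the same serves for a further step of the class. 7.0 kcal/mol plus 1.4 kcal/mol makes 8.4 kcal/mol; computed: 8.2 kcal/mol; the gap, 0.2 kcal/mol, lies inside the margin.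

How often such an estimate holds was counted on some computed cases of the class; for further cases it may hold less often.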